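Question: for the rearrangement `C[C@H:5]1O[O:2][C:8]1(N)N>>C[C:5]1([CH:8](N)N)O[O:2]1`, how high is the barrier at each level applied to the stationary points, and how far does each differ from the value at the level of the geometries?

The answer starts from the drawn structures. The reactant `C[C@H:5]1O[O:2][C:8]1(N)N` is a ring of four atoms made of two carbons and two oxygens. C5 bears a methyl group, the hydrogen H5 and a ring oxygen. Its neighbour C8 bears two amino groups and the other ring oxygen, O2. In the product `C[C:5]1([CH:8](N)N)O[O:2]1` the ring has three atoms: C5 and both oxygens. C8 now stands outside the ring, still with its two amino groups, and it holds the former H5.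

Four bonds change. C8-O2 breaks and C5-O2 forms, so O2 moves from one carbon to its neighbour. C5-H5 breaks and C8-H5 forms, so the hydrogen travels the opposite way. The bond between C5 and C8 and the bond between the two oxygens are drawn the same on both sides. At the saddle point the reacting atoms C5, O2, C8 and H5 form a ring of four atoms.

The saddle point and the minima on both sides of it were optimised at B3LYP-D3(BJ)/def2-SVP; every other level is a single point on those structures. What does this double exchange cost, and what does each level make of it?

A convention is needed here: energies are given in electronic energy at B3LYP-D3(BJ)/def2-SVP in the gas phase, unless something else is named, and a barrier is counted from the minimum at the reactant end of the path.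

For the climb to the saddle point, the barrier in electronic energy above the minimum at the reactant end of the path in the gas phase, always with the saddle point and the minima on both sides as optimised at B3LYP-D3(BJ)/def2-SVP, comes to 61.6 kcal/mol at B3LYP-D3(BJ)/def2-SVP, 62.2 kcal/mol at B3LYP/def2-SVP, 63.6 kcal/mol at M06-2X/def2-TZVP and 64.1 kcal/mol at ωB97M-V/def2-TZVP.

How do the two ends of the path compare in energy? At the level of the geometries the calculation gives a reaction energy in electronic energy between the minima at the two ends of the path at B3LYP-D3(BJ)/def2-SVP in the gas phase that comes to 4.5 kcal/mol. With the dispersion term left out comes a reaction energy in electronic energy between the minima at the two ends of the path at B3LYP/def2-SVP//B3LYP-D3(BJ)/def2-SVP in the gas phase that comes to 4.5 kcal/mol. The next level yields a reaction energy in electronic energy between the minima at the two ends of the path at M06-2X/def2-TZVP//B3LYP-D3(BJ)/def2-SVP in the gas phase that comes to 0.7 kcal/mol. The fourth level delivers a reaction energy in electronic energy between the minima at the two ends of the path at ωB97M-V/def2-TZVP//B3LYP-D3(BJ)/def2-SVP in the gas phase that comes to 3.5 kcal/mol.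

Now the shifts of the barrier, in the same order of levels. In electronic energy in the gas phase, the change from B3LYP-D3(BJ)/def2-SVP to B3LYP/def2-SVP//B3LYP-D3(BJ)/def2-SVP moves the barrier, counted from the minimum at the reactant end of the path, by 0.6 kcal/mol, which counts as about the same. In electronic energy in the gas phase, the change from B3LYP-D3(BJ)/def2-SVP to M06-2X/def2-TZVP//B3LYP-D3(BJ)/def2-SVP raises the barrier, counted from the minimum at the reactant end of the path, by 2.0 kcal/mol. In electronic energy in the gas phase, the change from B3LYP-D3(BJ)/def2-SVP to ωB97M-V/def2-TZVP//B3LYP-D3(BJ)/def2-SVP raises the barrier, counted from the minimum at the reactant end of the path, by 2.4 kcal/mol.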